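Look at the two molecules before anything else, and ask what sits on the atoms that will react. The nitrone is `CC(C)(C)[N+:7](=[CH2:8])[O-:6]`. Its carbon end, C8, is a plain methylene unit with only hydrogens on it. Its nitrogen, N7, carries a tert-butyl group and a formal positive charge, and O6 carries the formal negative charge. The alkyne is propyne, `C[C:2]#[CH:4]`. One of its triple-bonded carbons, C2, bears a methyl group, and C4 bears only a hydrogen.

What can these two do with each other? The three atoms C8, N7 and O6 meet the two alkyne carbons, and a five-membered ring closes. Propyne can approach in two orientations, and that is the fork. On the substituted carbon at carbon path, C8-C2 forms and O6-C4 forms, which gives `C[C:2]1=[CH:4][O:6][N:7](C(C)(C)C)[CH2:8]1`. On the substituted carbon at oxygen path, C8-C4 forms and O6-C2 forms, which gives `C[C:2]1=[CH:4][CH2:8][N:7](C(C)(C)C)[O:6]1`. In both products you see that the nitrone's double bond C8-N7 drops to a single bond and the alkyne's triple bond C2-C4 drops to a double bond. The whole question is where the methyl group ends up: next to the ring oxygen, or next to the ring methylene carbon.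

What would you say from the structures alone? A forecaster who saw no numbers tried it. The forecaster reasoned that a methyl group would polarise the alkyne only mildly. It reasoned that the filled orbital of the alkyne should be weighted toward the unsubstituted carbon, and that the empty orbital of the nitrone should be weighted toward its methylene carbon. The forecaster argued that this pairing would join these two carbons and would leave the methyl-bearing carbon to the oxygen. It thought that the tert-butyl group on nitrogen should leave less room at the methylene end than at the oxygen end. It also thought that a methyl group should help a carbon that takes on partial positive character as it bonds to oxygen. The forecaster expected that the path with the substituted carbon at oxygen would have the smaller barrier, and that the gap would be real but small.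

Now follow each path to its saddle point, where the reacting atoms form a ring of five atoms. One convention before the bond orders: the bond orders are of Wiberg's kind, in the IAO basis, at B3LYP-D3(BJ)/def2-SVP. The optimised saddle point has 2.16 Å for C8-C2 and 2.10 Å for O6-C4 at the transition state of the substituted carbon at carbon path. How far have these contacts come? There, C8-C2 has covered 36% of the way to its product bond order, and O6-C4 has covered 30% of the way to its product bond order. Turn the propyne round and you find 2.14 Å for C8-C4 and 2.18 Å for O6-C2 at the transition state of the substituted carbon at oxygen path. Here C8-C4 has covered 37% of the way to its product bond order, and O6-C2 has covered 27% of the way to its product bond order. As for the place of the saddle points along the way, the transition state is early in both paths.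

How high are the two barriers? You need a convention for the energies too: unless something else is named, an energy here is an electronic energy at ωB97M-V/def2-TZVP on geometries from B3LYP-D3(BJ)/def2-SVP in the gas phase, and a barrier is counted from the separated molecules. On the order of the two barriers, the blind forecast that the substituted carbon at oxygen path would have the lower barrier holds: the barrier in electronic energy above the separated molecules at ωB97M-V/def2-TZVP//B3LYP-D3(BJ)/def2-SVP in the gas phase on the substituted carbon at oxygen path, 13.3 kcal/mol, is lower than that on the substituted carbon at carbon path, 16.2 kcal/mol. For the distance between them, the barrier in electronic energy above the separated molecules at ωB97M-V/def2-TZVP//B3LYP-D3(BJ)/def2-SVP in the gas phase of the substituted carbon at carbon path lies 2.9 kcal/mol above that of the substituted carbon at oxygen path. The blind forecast of 1.5 kcal/mol for the gap by which the substituted carbon at oxygen path would lie below the other, both barriers taken in electronic energy above the separated molecules at ωB97M-V/def2-TZVP//B3LYP-D3(BJ)/def2-SVP in the gas phase, came out 1.4 kcal/mol too small, which counts as a hit. In the calculation, the substituted carbon at oxygen path is favoured over the substituted carbon at carbon path, of the paths computed.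

What of the products? Both rings are reached from the same starting molecules, and the reaction energy in electronic energy between the separate, relaxed molecules of the two sides at ωB97M-V/def2-TZVP//B3LYP-D3(BJ)/def2-SVP in the gas phase on the substituted carbon at carbon path, -47.1 kcal/mol, is higher than that on the substituted carbon at oxygen path, -50.6 kcal/mol. A final check uses the level at which the geometries themselves were obtained, where the barrier in electronic energy above the separated molecules at B3LYP-D3(BJ)/def2-SVP in the gas phase on the substituted carbon at oxygen path, 8.5 kcal/mol, is lower than that on the substituted carbon at carbon path, 11.3 kcal/mol.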